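`C[C@@H:8]1[CH:9]=[C:3](Cl)[CH2:5][S:2]1(=O)=O>>C/[CH:8]=[CH:9]/[C:3](Cl)=[CH2:5].O=[S:2]=O`

`CC(=O)OC[C:3]1=[CH:9][C@H:8](C)[S:2](=O)(=O)[CH2:5]1>>CC(=O)OC[C:3](/[CH:9]=[CH:8]/C)=[CH2:5].O=[S:2]=O`

Taken from left to right as drawn, the one reaction is a cheletropic loss of sulfur dioxide from a 3-sulfolene to a diene and so is the other.

One position separates the two reactions: the chloro member has a chlorine atom on C3, and the acetoxymethyl member has an acetoxymethyl group there. On the left-hand side of each reaction stands a single molecule, a five-membered ring of S2, C8, C9, C3 and C5, in which S2 carries two oxygen atoms and C9-C3 is a double bond. On the right-hand side stand two molecules: an open-chain diene with the carbon sequence C8, C9, C3, C5, and sulfur dioxide, which holds S2. The bonds C8-S2 and C5-S2 are gone. C8-C9 rises to a double bond, C3-C5 rises to a double bond, and C9-C3 drops to a single bond. The varied group stands on C3 on both sides, so it is on an atom whose bonds change. On the left-hand side, C3 is next to C5, one of the two carbons bonded to S2. On the right-hand side, C3 is an inner carbon of the diene, between C9 and C5. The chlorine atom is bonded directly to C3, whereas in the acetoxymethyl group a methylene carbon joins C3 to the ester oxygen, and the rest of the group lies further off.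

The level B3LYP-D3(BJ)/def2-SVP and electronic energy are common to the four reaction energies; reaction energies are ranked with their signs, the more negative being the lower, and not ranked at 1.0 kcal/mol or less apart; a reaction energy is, for both members, the difference between the separate, relaxed molecules of the two sides, left-hand side subtracted from right-hand side; reactants and products keep their gas-phase structures, and the solvent model is applied to these in a single-point calculation.

The reaction energies in the gas phase are 5.6 kcal/mol (the chloro member) and 8.8 kcal/mol (the acetoxymethyl member): the chloro member is lower in reaction energy by 3.2 kcal/mol.

For the reaction energy in a conductor-like polarizable continuum model of toluene the calculation returns 7.1 kcal/mol for the chloro member and 10.6 kcal/mol for the acetoxymethyl member: the chloro member is lower in reaction energy by 3.5 kcal/mol.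

The difference, the acetoxymethyl member's reaction energy less the chloro member's, is what a formal exchange would cost or give: the acetoxymethyl member's reaction forwards together with the chloro member's backwards.

Putting the conductor-like model of toluene in place of the gas phase shifts the chloro member's reaction energy by +1.5 kcal/mol and the acetoxymethyl member's by +1.8 kcal/mol; with its sign, the difference is +3.2 kcal/mol before and +3.5 kcal/mol after the change, 0.3 kcal/mol apart.

In this class, where 365 pairs of 285 reactions are counted, the median shift of a reaction energy is 1.7 kcal/mol in size, the median change of a difference 0.2 kcal/mol; eight in ten differences change by 0.5 kcal/mol or less; a lower member can be named in the gas phase in 269 pairs: in the conductor-like model of toluene the same member is lower in 262, the other in none, and the call is too close in 7; this pair was itself counted.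

Given a further pair from this class, the difference in the conductor-like model of toluene can be put equal to the one in the gas phase, a rule that is off by 0.5 kcal/mol or less eight times out of ten; the lower member stays the lower in 262 of 269 pairs that can be ranked; single reaction energies are shifted at least twice as much, 1.7 kcal/mol against 0.2 kcal/mol in the median; the counts compare one setting with the other and give no verdict on the continuum model.

Held against that rule, this pair's difference changes by 0.3 kcal/mol, within the rule's 0.5 kcal/mol; in the gas phase as in the conductor-like model of toluene, the lower reaction energy belongs to the chloro member.

How often such an estimate holds was counted on some computed cases of the class; for further cases it may hold less often.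

On the same geometries the more reliable ωB97M-V/def2-TZVP gives gas-phase reaction energies of +14.9 kcal/mol for the chloro member and +17.7 kcal/mol for the acetoxymethyl member.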